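A: Here is the step as drawn: `CCC(=O)/[C:9](=[C:8](\C)[CH-:3][N+:7](C)=[CH2:2])[CH3:4]>>CCC(=O)[C:9](/[C:8](C)=[CH:3]\[N:7](C)[CH3:2])=[CH2:4]`. Read the left side from C9. It carries the methyl carbon C4, which holds H4, and the ketone carbonyl with its ethyl group, and it is double-bonded to C8.

B: And the neighbours of the other reacting carbon?

A: C2 is a methylene group, double-bonded to N7. N7 bears the formal positive charge and a methyl group of its own, and its remaining bond goes to C3, a carbon with one hydrogen and the formal negative charge. C3 is joined to C8, which carries a methyl group. The chain of reacting atoms runs C4, C9, C8, C3, N7, C2.

B: Which bonds must change?

A: H4 moves from C4 to C2, so H4-C4 breaks and H4-C2 forms. On the right side C4 is a methylene group double-bonded to C9, and C2 is a methyl group on N7. As drawn, C4-C9 rises to a double bond, C8-C3 rises to a double bond, C9-C8 drops to a single bond and N7-C2 drops to a single bond. The formal charges on N7 and C3 are gone on that side.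

B: Give the step its name.

A: The step drawn here, read from left to right, is a [1,6] shift of hydrogen from a methyl group, cis to the dipole on the far carbon of the vinyl group, to the methylene end of a vinyl azomethine ylide, giving an N-methyl-1-aminodiene.

B: On what footing do we read the path?

A: The setting, unless another is named: electronic energy, B3LYP-D3(BJ)/def2-SVP, the gas phase, with a barrier measured from the minimum at the reactant end of the path. The charges are IAO charges and the bond orders are of Wiberg's kind, in the IAO basis. Along the path the bonds change in one stage.

B: Then look at H4, between C4 and C2. What do H4-C4 and H4-C2 measure at the earliest point we take?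

A: At 25% of the stretch of the path in which the bonds change, the electronic energy at B3LYP-D3(BJ)/def2-SVP in the gas phase is 2.6 kcal/mol above the minimum at the reactant end of the path, with H4-C2 at 1.71 Å (bond order 0.18), H4-C4 at 1.16 Å (0.76).

B: Where does the transition state lie?

A: 43% of the stretch of the path in which the bonds change lies before the transition state.

B: How high does it stand?

A: The calculation finds a barrier of 4.0 kcal/mol at B3LYP-D3(BJ)/def2-SVP in the gas phase, in electronic energy, above the minimum at the reactant end of the path. Beside it stands a barrier of 6.5 kcal/mol at ωB97M-V/def2-TZVP//B3LYP-D3(BJ)/def2-SVP in the gas phase, in electronic energy, above the minimum at the reactant end of the path.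

B: How far have the two bonds at H4 moved there?

A: At the transition state the two forming and breaking bonds stand, on average, at 38% of their change in bond order; under 40% counts as early and over 60% as late, so it is early; the per cent of the stretch measures something else, the place on the way.

B: Where do H4-C2 and H4-C4 stand at the next point along the path?

A: At 51% of the stretch of the path in which the bonds change, the electronic energy at B3LYP-D3(BJ)/def2-SVP in the gas phase is 2.5 kcal/mol above the minimum at the reactant end of the path, with H4-C2 at 1.33 Å (bond order 0.55), H4-C4 at 1.42 Å (0.39). The point at 51% of that stretch is not the path's end: its energy stands 20.1 kcal/mol above the minimum at the product end of the path. The step has a reaction energy of -17.6 kcal/mol at B3LYP-D3(BJ)/def2-SVP in the gas phase, in electronic energy, between the minima at the two ends of the path.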